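The forecaster could see the drawn structures, the bonds that change and the setting of the calculation; no energy, length, bond order or charge was available to it. The reactants are the imine `C[C:6](C)=[NH:9]` and the alcohol `CC(C)[CH:7]([OH:1])[CH3:2]`; the products are the aldehyde `CC(C)[CH:7]=[O:1]` and the amine `C[C:6](C)([NH2:9])[CH3:2]`. As drawn, the methyl carbon C2 is bonded to C7 in the alcohol and to C6 in the amine, and H1 is bonded to O1 in the alcohol and to N9 in the amine. C6-C2 forms and N9-H1 forms. C2-C7 breaks and H1-O1 breaks. C7-O1 rises to a double bond, and C6-N9 drops to a single bond. The reacting atoms O1, H1, N9, C6, C2 and C7 make up a ring of six atoms at the transition state.

The forecaster reasoned that handing a methyl group from one carbon to another should be intrinsically costly. It reasoned that the methyl carbon would have to bridge both carbons at once, and that a saturated carbon would have no low-lying orbital to support such bridging. The forecaster judged that nothing activates the migrating methyl group, so a very high barrier was expected. The proton transfer from oxygen to nitrogen was expected to be easy by comparison, since the forecaster thought the imine nitrogen basic. It reasoned that negative charge building on the oxygen would help to push the methyl group away from its carbon. The hydrogen was therefore expected to sit mostly on nitrogen, with a long distance to oxygen. The breaking carbon-carbon bond was expected to be strongly stretched. From a hydrogen nearly handed over and a well extended carbon-carbon bond, the forecaster concluded that the transition state would be late.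

Bond orders (Wiberg, IAO basis) and IAO charges are ours, at B3LYP-D3(BJ)/def2-SVP on the geometries of the RGD1 data set. The saddle point and the energies are that set's own: electronic energies at B3LYP-D3/TZVP in the gas phase, each side as the set optimised it, each molecule on its own. The set assigned the saddle point to this reaction with a trained classifier, and it reports no path followed from it at a DFT level.

The geometry of the saddle point comes before the energies. For the methyl group and the carbon that gives it up, the optimised structure has C2-C7 measuring 2.31 Å at the transition state. The forecast of 2.15 Å for C2-C7 was 0.16 Å too short. On the acceptor side of the same methyl group, the structure shows C6-C2 measuring 2.55 Å. The hydrogen is described by two distances, H1-O1 measuring 1.61 Å and N9-H1 measuring 1.05 Å. Regarding the distance to oxygen: the forecast of 1.55 Å for H1-O1 was 0.06 Å too short, which counts as a hit.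

The bond orders describe the same picture in another measure. For the two forming bonds, the bond order of N9-H1 at the transition state, 0.75, is larger than that of C6-C2, 0.27. For the two breaking bonds, the bond order of H1-O1 at the transition state, 0.14, is smaller than that of C2-C7, 0.40. The two bonds that only change their order show a C7-O1 bond order of 1.52 at the transition state and a C6-N9 bond order of 1.48. Each bond order can be set against its values in reactant and product. For the hydrogen, H1-O1 stands at 84% of its change in bond order at the transition state, and N9-H1 stands at 81% of its change in bond order. For the methyl carbon, C2-C7 stands at 60% of its change in bond order, and C6-C2 stands at 27% of its change in bond order. Within the methyl transfer, C2-C7 is further along than C6-C2 at the transition state. Between the two breaking bonds, at the transition state, H1-O1 is further along than C2-C7. Over all four bonds, on average the four forming and breaking bonds stand at 63% of their change in bond order at the transition state. As to where the saddle point lies between the two sides: the blind forecast that the transition state would be late holds: the transition state is late.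

The energies remain. Comparing products with reactants, the calculation finds a reaction energy of -3.9 kcal/mol. The back reaction has a reverse barrier of 60.2 kcal/mol above the separate products. In the forward direction the saddle point corresponds to a barrier above the separate reactants that comes to 56.3 kcal/mol. The blind forecast of 80.0 kcal/mol for the barrier was 23.7 kcal/mol too high. A second calculation, at the more reliable ωB97M-V/def2-TZVP//B3LYP-D3(BJ)/def2-SVP and with each molecule at its lowest located minimum, gives this step a forward barrier of 63.8 kcal/mol.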